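In `C[C@@H:9]([CH:8]=O)[C@@H:1](N)[CH3:5]>>C/[CH:9]=[CH:1]/N.O=[CH:8][CH3:5]`, the reacting carbons C9 and C1 are neighbours in one open chain. C9 bears the aldehyde carbon C8, one hydrogen and a methyl group outside the reacting atoms; C1 bears an amino group, one hydrogen and the methyl carbon C5. What is called its class here: steps of two public data sets, computed anew, whose bonds form, break and change in order between the same elements and in the same pattern as this one's. The reactant, `[CH3:5][C@H:1](N)[C@@H:9](C)[CH:8]=O`, is a branched amino aldehyde: its carbonyl group stands on C9, and its amino nitrogen stands on the neighbouring carbon C1. As drawn, C1 and C9 are both stereocentres, each with four different groups. Three carbon-carbon bonds of the reactant take part, and one molecule gives two. C1-C5 breaks and C9-C8 breaks in the same step, while C5-C8 forms, so the methyl carbon C5 exchanges C1 as its partner for C8. C1-C9 rises to a double bond. At the saddle point, the reacting atoms C1, C9, C8 and C5 form a ring of four atoms. The nitrogen stays on C1 and the oxygen stays on C8, and no bond to hydrogen is among those that change. One product, `C/[CH:9]=[CH:1]/N`, carries the new double bond: C1 now bears the amino group and one hydrogen, C9 bears its methyl group and one hydrogen, and these two groups stand trans as drawn. The other product, `[CH3:5][CH:8]=O`, is acetaldehyde, in which C8 now bears C5 in addition to its oxygen and one hydrogen. Both barriers are electronic energies in the gas phase, counted from the minimum at the reactant end of the path, on geometries from B3LYP-D3(BJ)/def2-SVP. -0.1 kcal/mol: by so much this step's barrier moves from B3LYP/def2-SVP, 70.4 kcal/mol, to B3LYP-D3(BJ)/def2-SVP, 70.3 kcal/mol. Of its class 413 steps are computed alike: for them that move has a median of -0.5 kcal/mol, and eight of ten lie between -1.3 kcal/mol and +0.1 kcal/mol: this step lies inside that span. Between B3LYP/def2-SVP and B3LYP-D3(BJ)/def2-SVP the class's median move is small, -0.5 kcal/mol: on a next step of this class computed alike it is the allowance that counts: 0.8 kcal/mol around the barrier at B3LYP/def2-SVP with the median added, as in eight of ten or more of these steps. For this step the sum is 69.9 kcal/mol and the barrier at B3LYP-D3(BJ)/def2-SVP 70.3 kcal/mol: 0.4 kcal/mol apart, within the allowance; taken as it is, the barrier at B3LYP/def2-SVP misses that at B3LYP-D3(BJ)/def2-SVP by 0.1 kcal/mol; this step is one of the 413 steps counted.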